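This case starts at the reactant end of the path, where the two molecules share no bond. One is the diazo compound `C[C:9](C)=[N+:7]=[N-:3]`, the other the alkene `C/[CH:8]=[CH:4]\C1OCCO1`, and the step as drawn is `C[C:9](C)=[N+:7]=[N-:3].C/[CH:8]=[CH:4]\C1OCCO1>>C[C:9]1(C)[N:7]=[N:3][C@@H:4](C2OCCO2)[C@H:8]1C`. As drawn, from left to right, this step is a 1,3-dipolar cycloaddition of a diazo compound to an alkene.

In the diazo compound, C9 carries two methyl groups and is double-bonded to N7, which is double-bonded in turn to the terminal N3. The formal charges are plus on N7 and minus on N3. In the alkene, the double bond joins C8 and C4. C8 carries a methyl group, and C4 carries a five-membered ring with two oxygen atoms. That ring stands on C4 on both sides of the arrow and takes no part in the drawn bond changes, and the methyl group likewise stays on C8.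

Across the arrow, two new bonds form, C9-C8 and N3-C4. The diazo carbon is thus joined to the alkene carbon that bears the methyl group, and the terminal nitrogen to the alkene carbon that bears the oxygen ring. A ring of five atoms closes, made up of C9, N7, N3, C4 and C8. In the drawn product, C9-N7 drops to a single bond and C8-C4 drops to a single bond, while the drawing keeps a double bond between N7 and N3 and shows neither nitrogen with a formal charge. C9 keeps both of its methyl groups, and C4 and C8 are drawn as stereocentres.

The drawing leaves open the course of the energy and the place of the transition state along the path. For the energies along this path, energies are given in electronic energy at B3LYP-D3(BJ)/def2-SVP in the gas phase and a barrier is counted from the complex of the two partners, unless something else is named. For the bonds, the charges are IAO charges and the bond orders are of Wiberg's kind, in the IAO basis. Along the path the bonds change in one stage.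

In the calculation, the distances to watch are C9-C8 and N3-C4: 26% of the way along the stretch of the path in which the bonds change, the electronic energy at B3LYP-D3(BJ)/def2-SVP in the gas phase lies 13.7 kcal/mol above the complex of the two partners; C9-C8 measures 2.44 Å (bond order 0.18), N3-C4 measures 2.41 Å (0.16).

Where does the transition state lie? The transition state comes at 39% of the stretch of the path in which the bonds change. How high does it stand? The calculation finds a barrier of 15.6 kcal/mol at B3LYP-D3(BJ)/def2-SVP in the gas phase, in electronic energy, above the complex of the two partners. Beside this figure stands a barrier of 17.2 kcal/mol at ωB97M-V/def2-TZVP//B3LYP-D3(BJ)/def2-SVP in the gas phase, in electronic energy, above the complex of the two partners. How far have the forming bonds C9-C8 and N3-C4 come at that point? At the transition state the two forming bonds stand, on average, at 32% of their change in bond order; under 40% counts as early and over 60% as late, so it is early; the per cent of the stretch measures something else, the place on the way.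

Beyond the transition state, the pairs to look at are C9-C8 and N3-C4: 48% of the way along the stretch of the path in which the bonds change, the electronic energy at B3LYP-D3(BJ)/def2-SVP in the gas phase lies 14.1 kcal/mol above the complex of the two partners; C9-C8 measures 2.17 Å (bond order 0.47), N3-C4 measures 2.19 Å (0.41). In the calculation, the path goes on beyond the point at 48% of that stretch: the energy there is still 44.9 kcal/mol above the minimum at the product end of the path. The computed step has a -30.8 kcal/mol reaction energy at B3LYP-D3(BJ)/def2-SVP in the gas phase, in electronic energy, between the minima at the two ends of the path. On the same geometries the more reliable ωB97M-V/def2-TZVP gives this step a reaction energy of -39.1 kcal/mol.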